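In `C[C:8]1=[C:3](c2cccc(F)c2)[N:1](C)[C:7](=[O:2])[C:9]1=O>>C[C:8](/[C:3](c1cccc(F)c1)=[N:1]/C)=[C:9]=O.[C-:7]#[O+:2]` two bonds have to be broken, N1-C7 and C7-C9, and every other change is a change of bond order. As drawn, from left to right, this step is a loss of carbon monoxide from a pyrrole-2,3-dione to an imidoylketene.

What does the reactant hold? It is a five-membered ring of N1, C3, C8, C9 and C7. N1 bears a methyl group and is bonded to C3 and to the carbonyl carbon C7, whose oxygen is O2. C9 is a further carbonyl carbon of the ring, bonded to C7 on one side and to C8 on the other, so the two carbonyl groups stand side by side. C8 and C3 share the one carbon-carbon double bond of the ring; C8 bears a methyl group and C3 the meta-fluorophenyl group.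

Which atoms leave? C7 and O2 depart as carbon monoxide, `[C-:7]#[O+:2]`. Cut from both N1 and C9, C7 has O2 as its one partner. The C7-O2 bond, a double bond in the ring, is a triple bond in the departing molecule, drawn with a formal negative charge on C7 and a formal positive charge on O2.

What becomes of the remaining atoms? The ring is gone, and the open chain `C/[N:1]=[C:3](/[C:8](C)=[C:9]=O)c1cccc(F)c1` remains. N1-C3 rises to a double bond, and N1 now bears its methyl group and C3 alone. C8-C3 drops to a single bond. C9-C8 rises to a double bond, and C9 bears C8 and its oxygen alone, with two double bonds at C9. C8 keeps its methyl group, and C3 keeps the fluorophenyl group.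

Counted from the reactant at its lowest located minimum: electronic energies, gas phase, geometries from B3LYP-D3(BJ)/def2-SVP throughout. This step's barrier is 50.4 kcal/mol at B3LYP-D3(BJ)/def2-SVP and 47.6 kcal/mol at ωB97M-V/def2-TZVP: it moves by -2.8 kcal/mol. Over 84 steps of the class, computed alike, that change has a median of -2.6 kcal/mol; its middle eight tenths run from -3.9 kcal/mol to -1.6 kcal/mol: this step lies inside that span. In eight of ten or more of these steps the class's median, added to the barrier at B3LYP-D3(BJ)/def2-SVP, gave the barrier at ωB97M-V/def2-TZVP to within 1.3 kcal/mol: on a next step of the class computed alike allow for that much. Held against this step: the sum, 47.8 kcal/mol, lies 0.2 kcal/mol from the barrier at ωB97M-V/def2-TZVP, 47.6 kcal/mol: inside the allowance.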